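`CO[C:8](=[O:1])[N-:3][N+:4]#[C:9]c1cccc(C(F)(F)F)c1`

On C8 of the reactant sit a methoxy group and the carbonyl oxygen O1, and C8 is bonded to N3, which carries a formal negative charge; beside it, N4 carries a formal positive charge and is triply bonded to C9, and C9 bears a phenyl ring with a trifluoromethyl group in the meta position: `CO[C:8](=[O:1])[N-:3][N+:4]#[C:9]c1cccc(C(F)(F)F)c1>>CO[c:8]1[o:1][c:9](-c2cccc(C(F)(F)F)c2)[n:4][n:3]1`. The chain carries no substituent on N3 or N4. Along it, C8, N3 and N4 stand between O1 and C9. One molecule goes to one molecule, and reactant and product are isomers. The single new bond of the drawing joins the two ends of this chain: C9-O1 forms, and no bond is drawn as lost. In the same step, C8-O1 drops to a single bond, N3-C8 rises to a double bond and C9-N4 drops to a double bond. The formal charges on N3 and N4 are gone in the neutral product. The new ring of the product has five atoms. O1 now stands between C8 and C9 as the ring oxygen.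

For this reaction's class there is a card (the numbers of one class's reactions, counted together), made from 31 reactions that we computed ourselves; as drawn, each is a ring closure of an N-acyl nitrile imine to a 1,3,4-oxadiazole; they all start from a nitrile imine with a methoxycarbonyl group on the end nitrogen and a carbon group on the nitrile carbon. Energies are electronic energies at ωB97M-V/def2-TZVP//B3LYP-D3(BJ)/def2-SVP in the gas phase; a barrier counts from the minimum at the reactant end of the path. The card's barriers: median 7.0 kcal/mol; eight in ten from 6.4 kcal/mol to 7.9 kcal/mol. For a member left out, the estimate by the others' median lies 0.6 kcal/mol from its calculated barrier on the mean; it comes within two kcal/mol for 90% of the members. For this reaction the estimate, the median of the other members, is 7.0 kcal/mol. This reaction's own calculation finds a barrier of 7.0 kcal/mol. Against the card's middle eight tenths this barrier lies inside the span. The estimate meets the calculated barrier to the tenth; the card's mean error is 0.6 kcal/mol. At the saddle point, C9-O1: between 2.17 Å and 2.24 Å in eight of ten of the card's reactions, 2.23 Å by the card's estimate, 2.23 Å in the calculation.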